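What barrier does this step have, and how much does the number differ from one calculation to the next?

Let us read the structures as drawn, beginning with the whole reaction: `C/[N:4]=[C:2](C)/[CH:9]=[C:8](/C)[O:1][C:3](=O)CC#N>>C[N:4](/[C:2](C)=[CH:9]\[C:8](C)=[O:1])[C:3](=O)CC#N`. On the left, N4 is an imine nitrogen: it carries a methyl group and is double-bonded to C2. C2 carries a second methyl group and is joined by a single bond to C9, a carbon bearing one hydrogen. C9 is double-bonded to C8, and C8 carries a third methyl group as well as O1. O1 is the single-bonded oxygen of an ester, and the acyl carbon of that ester is C3. On C3 sit a carbonyl oxygen and a methylene group, and the methylene group ends in a cyano group.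

Now walk along the chain N4, C2, C9, C8, O1. It has a nitrogen at one end and an oxygen at the other, and the acyl group hangs on the oxygen. So the nitrogen and the acyl carbon are the two atoms to keep in view.

Turn to the right-hand side. C3 now stands on N4, which has become an amide nitrogen and keeps its methyl group. The carbonyl oxygen, the methylene group and the cyano group on C3 are all still there. O1 is now a ketone oxygen on C8. Nothing has left and nothing has entered, so the two sides are isomers: the acyl group has passed from one end of the chain to the other within a single molecule. The double bonds of the chain have each shifted by one position to make this possible.

Energies are electronic, at B3LYP-D3(BJ)/def2-SVP; the barrier is counted from the minimum at the reactant end of the path; each number in a solvent rests on single points at the gas-phase geometries and is set against the gas phase; 0.5 kcal/mol or less counts as about the same.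

In the calculation, the acyl transfer from O1 to N4 has a barrier of 2.5 kcal/mol in the gas phase.

In acetonitrile the conductor-like model lowers the barrier by 1.6 kcal/mol and SMD lowers it by 1.4 kcal/mol.

In toluene the conductor-like model lowers the barrier by 0.9 kcal/mol and SMD lowers it by 0.8 kcal/mol.

In the conductor-like model the barrier comes out 0.7 kcal/mol lower in acetonitrile than in toluene.

Charges are IAO charges.

The labelled atoms are the ester oxygen O1, the acyl carbon C3, the nitrogen N4 and the chain carbons C2, C9 and C8: N4-C3 forms, O1-C3 breaks, C2-C9 and C8-O1 each rise to a double bond, and N4-C2 and C9-C8 each drop to a single bond.

At the transition state the labelled atoms bear about as much charge, signs aside, as at the reactant end of the path.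

Of every 100 steps computed alike whose labelled atoms bear about as much charge, signs aside, at the transition state, acetonitrile in the conductor-like model lowers the barrier in 51, leaves it about the same in 33 and raises it in 16: this step is one of the 51 with the lower barrier; in SMD acetonitrile lowers this step's barrier.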